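`C[N-:7][N+:5]#[C:3]C(F)(F)F.CS[C:4]#[C:1]C`

Student: When these two molecules close up into the ring, what actually changes, and how high is the climb?

Begin with the bonds. C3-C4 forms and N7-C1 forms; these are the two new links that the drawn product has and the starting pair lacks. To have names for the two molecules: partner A is `C[N-:7][N+:5]#[C:3]C(F)(F)F`, which bears C3, N5 and N7, and partner B is `C[C:1]#[C:4]SC`, which bears C1 and C4. In partner A the atoms C3, N5 and N7 stand in a row, drawn with a triple bond between C3 and N5, a positive formal charge on N5 and a negative one on N7. C3 carries the trifluoromethyl group and N7 a methyl group. In partner B the triple bond joins C4, which bears the methylthio group, to C1, which bears a methyl group. Each end of the three-atom row meets one end of the alkyne, so the product holds a five-membered ring with two neighbouring nitrogens.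

Three questions are open. How close have the ends come at the saddle point? Has one new bond come further than the other? And where between the starting pair and the ring does the saddle point lie?

For the distances, the optimised transition state has 2.37 Å for C3-C4 and 2.42 Å for N7-C1 at the transition state. Compare the closed ring, which shows a C3-C4 distance of 1.42 Å at the product end of the path and an N7-C1 distance of 1.36 Å.

To judge the bonds by something other than length, a convention is needed: the charges are IAO charges and the bond orders are of Wiberg's kind, in the IAO basis, at B3LYP-D3(BJ)/def2-SVP. By that measure, the bond order of C3-C4 at the transition state, 0.21, and that of N7-C1, 0.18, are about the same. Set against the whole change that each bond has to make, C3-C4 and N7-C1 are about equally far along at the transition state. As for the location, the saddle point is early, and the path has a single stage.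

Does charge pass between the two molecules on the way up? In the calculation, partner A has given up 0.03 e of charge at the transition state.

Now the height. On the convention for energies, what follows is electronic energy at ωB97M-V/def2-TZVP on geometries from B3LYP-D3(BJ)/def2-SVP in the gas phase wherever nothing else is named, with each barrier counted from the complex of the two partners. The climb to the saddle point comes out as a barrier of 13.4 kcal/mol in electronic energy above the complex of the two partners at ωB97M-V/def2-TZVP//B3LYP-D3(BJ)/def2-SVP in the gas phase. And where does the step end? The closing of the ring is computed with a -112.7 kcal/mol reaction energy in electronic energy between the minima at the two ends of the path at ωB97M-V/def2-TZVP//B3LYP-D3(BJ)/def2-SVP in the gas phase.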